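How does `[CH2:4]=[N+:5](C)[N-:6]C(C)=O` combine with `[CH:8]#[C:2]C1CC1` to give `CC(=O)N1C=C(C2CC2)CN1C`, where on the path does the transition state lie, and how do the new bonds come into being?

C4-C2 and N6-C8 are the two new bonds, and each of them forms in this step. Nothing has to be broken outright; two further bonds change their order. C4-N5 drops to a single bond, and C2-C8 drops to a double bond.

The labelled reaction `CC(=O)[N-:6][N+:5](C)=[CH2:4].C1CC1[C:2]#[CH:8]>>CC(=O)[N:6]1[N:5](C)[CH2:4][C:2](C2CC2)=[CH:8]1` tells which atom is which. In the left-hand molecule, the atoms C4, N5 and N6 make a chain. C4 is a methylene end doubly bonded to N5, N5 bears a methyl group and the formal positive charge, and N6 bears the formal negative charge and the acetyl group. In the alkyne, C2 carries the cyclopropyl group and C8 is the terminal carbon with its hydrogen. So the methylene end C4 is joined to the substituted alkyne carbon C2, and N6 is joined to the terminal carbon C8. The product holds a ring of five members, with the methyl group and the acetyl group on its two adjacent nitrogens and the cyclopropyl group on its carbon-carbon double bond.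

The step drawn here, read from left to right, is a 1,3-dipolar cycloaddition of an azomethine imine to an alkyne.

Three things are open. Where on the path does the transition state lie? How high is it? Do the two new bonds change together, or one after the other? The path from the reactant end toward the product end answers them.

What follows is electronic energy at B3LYP-D3(BJ)/def2-SVP in the gas phase wherever nothing else is named, with each barrier counted from the complex of the two partners. Charges are IAO charges and bond orders are Wiberg bond orders in the IAO basis.

At the opening of the stretch in which the bonds change, the atoms to look at are C4 and C2 on one side and N6 and C8 on the other. 1% into the stretch of the path in which the bonds change, the electronic energy at B3LYP-D3(BJ)/def2-SVP in the gas phase stands at 7.0 kcal/mol above the complex of the two partners; C4-C2 is 2.75 Å long (bond order 0.06), N6-C8 is 2.56 Å long (0.07).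

The next place to look at is the saddle point of the path. The transition state comes at 34% of the stretch of the path in which the bonds change, and judged by how far the bond changes have come, the transition state is early. The transition state carries a barrier in electronic energy above the complex of the two partners at B3LYP-D3(BJ)/def2-SVP in the gas phase that comes to 11.7 kcal/mol. Beside it stands a barrier in electronic energy above the complex of the two partners at ωB97M-V/def2-TZVP//B3LYP-D3(BJ)/def2-SVP in the gas phase that comes to 15.0 kcal/mol.

That leaves the timing of the two new bonds. C4-C2 reaches half of its change at 48% of the stretch of the path in which the bonds change, and N6-C8 reaches half of its change at 57% of that stretch. Along the path the bonds change in one stage.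

Beyond the saddle point, the atoms C4, C2, N6 and C8 are the place to look once more. 73% into the stretch of the path in which the bonds change, the electronic energy at B3LYP-D3(BJ)/def2-SVP in the gas phase stands at 13.7 kcal/mol below the complex of the two partners; C4-C2 is 1.69 Å long (bond order 0.86), N6-C8 is 1.88 Å long (0.74). The point at 73% of that stretch is not the path's end: its energy stands 45.3 kcal/mol above the minimum at the product end of the path. The step comes with a -59.0 kcal/mol reaction energy in electronic energy between the minima at the two ends of the path at B3LYP-D3(BJ)/def2-SVP in the gas phase.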